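Which bonds have to change in `CC(C)(C)[S@:3](=O)[O:1][CH2:6][CH:4]=[CH2:7]>>CC(C)(C)[S@@:3](=O)([CH2:7][CH:4]=[CH2:6])=[O:1]`, and what does the calculation make of this step?

C7-S3 has to be made and C6-O1 has to be broken. As drawn, from left to right, this step is a [2,3] rearrangement of an allyl sulfinate to an allyl sulfone.

Start on the left, with the reactant `[CH2:7]=[CH:4][CH2:6][O:1][S@@:3](=O)C(C)(C)C`. The sulfur S3 carries a tert-butyl group, a doubly bonded oxygen and the singly bonded O1. O1 links S3 to the allyl group through the methylene carbon C6. C6 is bonded to C4, a carbon with one hydrogen, and C4 is joined by a double bond to C7, the methylene end of the allyl group. C7 has two hydrogens and no bond to sulfur in this molecule. The reacting atoms form the chain S3, O1, C6, C4, C7, five atoms long.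

Now the right side, the sulfone `[CH2:6]=[CH:4][CH2:7][S:3](=O)(=[O:1])C(C)(C)C`. O1-S3 rises to a double bond, and O1 is bonded to S3 alone. C4-C6 rises to a double bond, and C7-C4 drops to a single bond. C6 is now the methylene end of the allyl group, and C7 is the methylene carbon attached to S3.

Electronic energies in the gas phase are used throughout; a reaction energy is the difference between the reactant and the product, each at its lowest located minimum; the geometries come from B3LYP-D3(BJ)/def2-SVP and stay the same at both levels. At B3LYP-D3(BJ)/def2-SVP this step's reaction energy is 3.7 kcal/mol; at ωB97M-V/def2-TZVP it is -10.5 kcal/mol: a shift of -14.2 kcal/mol; so the reaction energy changes sign with the level. Within the class, over 97 counted steps, shifts run from -15.5 kcal/mol to -13.5 kcal/mol in eight cases of ten, with a median of -14.6 kcal/mol; this step is among those counted and lies inside that span. For a further step in this class, take 14.6 kcal/mol off the value at B3LYP-D3(BJ)/def2-SVP, and the result estimates its reaction energy at ωB97M-V/def2-TZVP, with a margin of 1.1 kcal/mol, as far as that span reaches from the median; the margin is on the shift between the two levels alone, not on how accurate either level is. This step by the rule: 3.7 kcal/mol less 14.6 kcal/mol comes to -10.9 kcal/mol; the value computed at ωB97M-V/def2-TZVP is -10.5 kcal/mol; 0.4 kcal/mol apart, inside the margin.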